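`C/[N:6]=[CH:7]/[CH:4]=[C:9](/c1cccnc1)[O:2][C:3](C)=O`

Bonds to keep an eye on: N6-C3 has to be made and O2-C3 has to be broken, in this reaction: `C/[N:6]=[CH:7]/[CH:4]=[C:9](/c1cccnc1)[O:2][C:3](C)=O>>C[N:6](/[CH:7]=[CH:4]\[C:9](c1cccnc1)=[O:2])[C:3](C)=O`. As drawn, from left to right, this step is a 1,5-shift of an acyl group from oxygen to nitrogen.

Note to self, the reactant atom by atom. It holds an open chain of five atoms, N6, C7, C4, C9, O2, with C3 attached at the O2 end. N6 carries a methyl group and is drawn double-bonded to C7, which makes that end an imine. C7 has one hydrogen and a single bond to C4. C4 has one hydrogen and a double bond to C9. C9 carries a pyridine ring, attached through a ring carbon, and also O2. O2 is bonded to C9 and C3, the ester oxygen of an enol acetate. C3 is the acetyl carbon, with its own carbonyl oxygen and a methyl group. As drawn, the methyl group on N6 and C4 lie on opposite sides of the N6-C7 double bond, and C7 and O2 lie on the same side of the C4-C9 double bond. Neither side of the reaction has a formal charge.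

Now the changes. N6-C3 forms and O2-C3 breaks, in the same step. Along the chain, N6-C7 drops to a single bond, C7-C4 rises to a double bond, C4-C9 drops to a single bond, and C9-O2 rises to a double bond. The product is an amide and a ketone joined through the new C7-C4 double bond: N6 now bears the acetyl group as well as its methyl group, C9 is a ketone carbon bearing the pyridine ring, and N6 and C9 are drawn on the same side of C7-C4.

In this class one molecule passes through the saddle point; level, geometries and harmonic frequencies: B3LYP-D3(BJ)/def2-SVP; an ideal gas, 298.15 K, 1 atm; barriers count from the reactant at its lowest located minimum. From electronic to Gibbs free energy a barrier adds three changes: zero-point energy, thermal enthalpy, and entropy times minus the temperature. 7.2 kcal/mol in electronic energy, 9.6 kcal/mol in free energy: a correction of +2.4 kcal/mol. By itself the entropy term is +3.0 kcal/mol: on one molecule's way to the saddle point, translation and nearly all rotation stay as they were. In the 96 reactions counted for this class the median correction is +2.0 kcal/mol, four in five from +1.2 kcal/mol to +2.5 kcal/mol; here it lies inside that range. Adding 2.0 kcal/mol to the electronic barrier of each of these reactions gave the one in free energy to within 0.8 kcal/mol in at least four cases in five: the margin to keep. This reaction's own sum, 9.2 kcal/mol, misses the computed 9.6 kcal/mol by 0.4 kcal/mol: inside the margin.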